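The bonds to be made and broken stand in `CC(C)c1ccc(/[N:9]=[CH:3]/[C:8](C)=[N+:5]=[N-:1])cc1>>CC(C)c1ccc(-[n:9]2[cH:3][c:8](C)[n:5][n:1]2)cc1`: N9-N1 is the one to be made, and none is to be broken. The step drawn here, read from left to right, is a ring closure of an alpha-diazoimine to a 1,2,3-triazole.

What is the reactant? `C[C:8](/[CH:3]=[N:9]/c1ccc(C(C)C)cc1)=[N+:5]=[N-:1]` holds the five labelled atoms as an open chain. N9 is double-bonded to C3, C3 is single-bonded to C8, C8 is double-bonded to N5, and N5 is double-bonded to N1. N5 carries the formal positive charge and N1 the formal negative charge, and these two nitrogens form the diazo group on C8.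

What sits on the atoms of the chain? N9 bears a phenyl ring, with an isopropyl group para to N9 on that ring. C3 bears one hydrogen, and C8 bears a methyl group. N5 and N1 bear no substituent.

Which atoms meet? N9 and N1 are the two ends of the chain, so the new bond N9-N1 closes a ring.

What else changes in the drawing? With the product ring written in one Kekulé form, C3-C8 rises to a double bond, and N9-C3 and C8-N5 each drop to a single bond. N5-N1 is an edge of the new ring.

What is new in the product? `C[c:8]1[cH:3][n:9](-c2ccc(C(C)C)cc2)[n:1][n:5]1` has a five-membered ring of N9, C3, C8, N5 and N1. N9 now bears the phenyl ring and two ring bonds, and the formal charges on N5 and N1 are gone. No hydrogen and no group has changed its atom.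

Gas phase, electronic energies, barriers from the minimum at the reactant end of the path; the geometries come from B3LYP-D3(BJ)/def2-SVP. From B3LYP-D3(BJ)/def2-SVP to ωB97M-V/def2-TZVP this step's barrier goes from 6.6 kcal/mol to 8.9 kcal/mol: by +2.3 kcal/mol. Over 31 steps of the class, computed alike, that change has a median of +2.3 kcal/mol; its middle eight tenths run from +2.1 kcal/mol to +2.3 kcal/mol: this step lies at the upper edge of that span. A next step of this class computed alike: its barrier at B3LYP-D3(BJ)/def2-SVP plus the class's median, give or take 0.2 kcal/mol, is what to expect at ωB97M-V/def2-TZVP: it held in eight of ten or more of these steps. For this step too the sum came within the allowance: 8.9 kcal/mol, 0.0 kcal/mol from its barrier at ωB97M-V/def2-TZVP; with nothing added the two barriers lie 2.3 kcal/mol apart; this step is itself among the 31 steps counted.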